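Start with what the forecaster could see: the two structures, the bonds that change, the level and the medium. What it could not see was any number of the calculation. Here is the step, as you would have it on the board: `CCc1ccc[c:9]([N:6]=[N+:4]=[N-:2])[n:1]1>>CCc1ccc[c:9]2[n:6][n:4][n:2][n:1]12`.

As drawn, from left to right, this step is an azide-tetrazole ring closure.

Look at the left side. The azide group, the chain N6, N4 and N2, hangs on C9 of a six-membered ring, and N1 is the ring nitrogen right beside C9. An ethyl group stands on the ring carbon at the other side of N1. One new bond forms, N1-N2, so a five-membered ring closes onto the six-membered one.

What would you reason from that alone? The forecaster reasoned that N1 would push its lone pair into the end of the azide as N2 swung in. The forecaster thought the attachment at C9 would hold the two atoms close. It expected the main work to be bending the azide and shifting pi density. The forecaster judged that the small effects of the ethyl group would roughly cancel. From all this it guessed a value for the barrier. The forecaster expected N1-N2 at the transition state to stretch clearly beyond the final single bond and to sit inside van der Waals contact. It guessed a distance between those two limits. And what should the saddle point look like? The forecaster reasoned that bond formation and azide bending would both be partial, and it concluded that the transition state would be central.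

Now to the calculation. How high is the climb? Energies are given in electronic energy at ωB97M-V/def2-TZVP//B3LYP-D3(BJ)/def2-SVP in the gas phase and a barrier is counted from the minimum at the reactant end of the path, unless something else is named. Keeping the structures of the saddle point and of the minima on both sides as B3LYP-D3(BJ)/def2-SVP gave them, the barrier in electronic energy above the minimum at the reactant end of the path in the gas phase is 19.5 kcal/mol at B3LYP-D3(BJ)/def2-SVP, 16.6 kcal/mol at B3LYP-D3(BJ)/6-31G(d), 22.7 kcal/mol at M06-2X/def2-TZVP, 19.1 kcal/mol at PBE0-D3(BJ)/def2-TZVP and 19.3 kcal/mol at ωB97M-V/def2-TZVP. The blind forecast of 19.0 kcal/mol for the barrier in electronic energy above the minimum at the reactant end of the path at ωB97M-V/def2-TZVP//B3LYP-D3(BJ)/def2-SVP in the gas phase turned out 0.3 kcal/mol too low, which counts as a hit. And the step as a whole? It comes out with a -5.9 kcal/mol reaction energy in electronic energy between the minima at the two ends of the path at ωB97M-V/def2-TZVP//B3LYP-D3(BJ)/def2-SVP in the gas phase.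

What does the saddle point itself look like? The calculation locates it with a single imaginary frequency of 266i cm-1. The optimised structure has N1-N2 measuring 2.01 Å at the transition state. The forecast of 2.00 Å for N1-N2 turned out 0.01 Å too short, which counts as a hit. For comparison, you have N1-N2 measuring 1.36 Å at the product end of the path.

Next, the electrons. By bond order is meant the Wiberg bond order in the IAO basis, by charge the IAO charge, at B3LYP-D3(BJ)/def2-SVP. You can follow the two reacting atoms through their charges, and the calculation has N1 with a charge of -0.33 e at the reactant end of the path and N1 with a charge of -0.20 e at the transition state. Beside them stand N2 with a charge of -0.14 e at the reactant end of the path and N2 with a charge of -0.09 e at the transition state.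

How far have the bonds come at the saddle point? You read a bond order of 0.43 for N1-N2, a bond order of 1.17 for C9-N6 and a bond order of 2.09 for N4-N2. N1-N2 has covered 35% of the way to its product bond order. Along the path the bonds change in one stage. The blind forecast that the transition state would be central does not hold: this is an early transition state.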